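`COC(=O)[N:1]=[N+:5]=[N-:3].C[C:4](C1CC1)=[CH2:8]`

An ester group sits on N1, a methyl group and a cyclopropyl group sit on C4, and C8 is a bare methylene end, in the step drawn as `COC(=O)[N:1]=[N+:5]=[N-:3].C[C:4](C1CC1)=[CH2:8]>>COC(=O)[N:1]1[N:5]=[N:3][C@@:4](C)(C2CC2)[CH2:8]1`. As drawn, from left to right, this step is a 1,3-dipolar cycloaddition of an azide to an alkene. Two bonds form, N1-C8 and N3-C4, and C8-C4 and N1-N5 drop to single bonds. The product `COC(=O)N1C[C@](C)(C2CC2)N=N1` carries a five-membered ring.

The forecaster reasoned that the barrier would come from bending both molecules into the ring and from the lost linear conjugation of the azide. The forecaster argued, mistakenly, that the ester group would make N1 the accepting end of the azide, when that end is in fact the terminal nitrogen, N3. It reasoned that the cyclopropyl group on C4 should lower the barrier, but it expected the two groups on C4 to add some cost at the forming bond. The forecaster reasoned that one double bond of the alkene and one of the azide would give way to two new single bonds, and it expected this to make the step downhill in spite of the lost conjugation.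

The setting, unless another is named: electronic energy, ωB97M-V/def2-TZVP//B3LYP-D3(BJ)/def2-SVP, the gas phase, with a barrier measured from the separated molecules. The calculation assigns the saddle point a 21.9 kcal/mol barrier in electronic energy above the separated molecules at ωB97M-V/def2-TZVP//B3LYP-D3(BJ)/def2-SVP in the gas phase. The blind forecast of 19.0 kcal/mol for the barrier in electronic energy above the separated molecules at ωB97M-V/def2-TZVP//B3LYP-D3(BJ)/def2-SVP in the gas phase was 2.9 kcal/mol too low.

Zero-point energy is the vibrational energy that a molecule keeps even in its lowest state. With that term included, the saddle point carries a 22.8 kcal/mol barrier in electronic energy with zero-point energy above the separated molecules at ωB97M-V/def2-TZVP//B3LYP-D3(BJ)/def2-SVP in the gas phase. Enthalpy comes next, with a 22.4 kcal/mol barrier in enthalpy above the separated molecules at ωB97M-V/def2-TZVP//B3LYP-D3(BJ)/def2-SVP in the gas phase. Free energy then brings a 34.5 kcal/mol barrier in free energy (harmonic, 1 atm) above the separated molecules at ωB97M-V/def2-TZVP//B3LYP-D3(BJ)/def2-SVP in the gas phase. Seen from the geometry's own level, the barrier, counted from the separated molecules, rises by 12.6 kcal/mol when free energy (harmonic, 1 atm) takes the place of electronic energy at B3LYP-D3(BJ)/def2-SVP in the gas phase. The treatment of the low modes gives a 35.9 kcal/mol barrier in free energy (low modes after Grimme, 1 atm) above the separated molecules at ωB97M-V/def2-TZVP//B3LYP-D3(BJ)/def2-SVP in the gas phase. The standard state comes last among the kinds of energy, with a 32.7 kcal/mol barrier in free energy (harmonic, 1 M) above the separated molecules at ωB97M-V/def2-TZVP//B3LYP-D3(BJ)/def2-SVP in the gas phase and, for the other treatment of the low modes, a 34.0 kcal/mol barrier in free energy (low modes after Grimme, 1 M) above the separated molecules at ωB97M-V/def2-TZVP//B3LYP-D3(BJ)/def2-SVP in the gas phase.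

Turning to the method, one set of structures, the saddle point and the minima on both sides as optimised at B3LYP-D3(BJ)/def2-SVP, gives a barrier in electronic energy above the separated molecules in the gas phase of 14.4 kcal/mol at B3LYP-D3(BJ)/def2-SVP, 20.2 kcal/mol at B3LYP/6-31G(d), 18.7 kcal/mol at B3LYP-D3(BJ)/def2-TZVP, 18.5 kcal/mol at PBE0-D3(BJ)/def2-TZVP and 21.9 kcal/mol at ωB97M-V/def2-TZVP. Seen singly, in electronic energy in the gas phase, the change from B3LYP-D3(BJ)/def2-SVP to B3LYP/6-31G(d)//B3LYP-D3(BJ)/def2-SVP raises the barrier, counted from the separated molecules, by 5.8 kcal/mol. Next, in electronic energy in the gas phase, the change from B3LYP-D3(BJ)/def2-SVP to B3LYP-D3(BJ)/def2-TZVP//B3LYP-D3(BJ)/def2-SVP raises the barrier, counted from the separated molecules, by 4.3 kcal/mol, and in electronic energy in the gas phase, the change from B3LYP-D3(BJ)/def2-SVP to PBE0-D3(BJ)/def2-TZVP//B3LYP-D3(BJ)/def2-SVP raises the barrier, counted from the separated molecules, by 4.1 kcal/mol.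

For the polar solvent, the barrier, counted from the separated molecules, moves by 0.5 kcal/mol on the way from the gas phase into a conductor-like polarizable continuum model of acetonitrile, at B3LYP-D3(BJ)/def2-SVP, in electronic energy: the two values count as about the same, and the barrier, counted from the separated molecules, moves by 0.9 kcal/mol on the way from the gas phase into the SMD (solvation model based on density) continuum model of acetonitrile, at B3LYP-D3(BJ)/def2-SVP, in electronic energy: the two values count as about the same. For the other solvent, the barrier, counted from the separated molecules, moves by 0.4 kcal/mol on the way from the gas phase into a conductor-like polarizable continuum model of toluene, at B3LYP-D3(BJ)/def2-SVP, in electronic energy: the two values count as about the same, and the barrier, counted from the separated molecules, falls by 1.1 kcal/mol on the way from the gas phase into the SMD (solvation model based on density) continuum model of toluene, at B3LYP-D3(BJ)/def2-SVP, in electronic energy.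

The path ends with a reaction energy of -27.4 kcal/mol in electronic energy between the minima at the two ends of the path at ωB97M-V/def2-TZVP//B3LYP-D3(BJ)/def2-SVP in the gas phase. The same path carries a reaction energy of -24.4 kcal/mol in electronic energy between the minima at the two ends of the path at B3LYP-D3(BJ)/def2-SVP in the gas phase. The separated molecules show a reaction energy of -33.0 kcal/mol in electronic energy between the separate, relaxed molecules of the two sides at ωB97M-V/def2-TZVP//B3LYP-D3(BJ)/def2-SVP in the gas phase. The blind forecast of -29.0 kcal/mol for the reaction energy in electronic energy between the separate, relaxed molecules of the two sides at ωB97M-V/def2-TZVP//B3LYP-D3(BJ)/def2-SVP in the gas phase was 4.0 kcal/mol too high.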